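The bonds to be made and broken are read from the reaction as drawn: `Cl[C:8]#[N+:9][N-:7]c1ccccc1.C[Se][CH:4]=[CH2:2]>>C[Se][C@H:4]1[N:7](c2ccccc2)[N:9]=[C:8](Cl)[CH2:2]1`. As drawn, from left to right, this step is a 1,3-dipolar cycloaddition of a nitrile imine to an alkene. Two bonds form, C8-C2 and N7-C4, and no atom or group is detached from either partner. C2-C4, the double bond of the alkene, drops to a single bond. Two molecules stand on the left. The reacting chain of the nitrile imine runs through C8, N9 and N7: C8 bears chlorine and is joined to N9 by a triple bond, N9 carries a formal positive charge, and N7 carries a formal negative charge and a phenyl group. The alkene is methyl vinyl selenide: C4 bears one hydrogen and a selenium atom, whose other substituent is a methyl group, and C2 is the methylene end. One neutral molecule stands on the right, with a five-membered ring made up of C2, C4, N7, N9 and C8. The ring has a carbon-nitrogen double bond between C8 and N9, and the formal charges are gone. C4 has four different neighbours in the product, selenium, hydrogen, N7 and C2, and is a stereocentre. A reaction energy is the difference between the separate, relaxed molecules of the two sides; all energies are electronic energies in the gas phase; one set of geometries, optimised at B3LYP-D3(BJ)/def2-SVP, serves both levels. From B3LYP/def2-SVP to B3LYP-D3(BJ)/def2-SVP this step's reaction energy goes from -62.0 kcal/mol to -72.9 kcal/mol; that is a shift of -10.9 kcal/mol. Over 323 counted steps of this class, the shift has a median of -7.1 kcal/mol, eight of ten from -9.2 kcal/mol to -5.6 kcal/mol; this step, one of those counted, lies under that span. For a further step of this class, the class's rule gives that step's reaction energy at B3LYP-D3(BJ)/def2-SVP as the one at B3LYP/def2-SVP less 7.1 kcal/mol, with a margin of 2.1 kcal/mol, as far as that span reaches from the median; such a margin covers the move from one level to the other and says nothing of the error left at the second. This step by the rule: -62.0 kcal/mol less 7.1 kcal/mol comes to -69.1 kcal/mol; the value computed at B3LYP-D3(BJ)/def2-SVP is -72.9 kcal/mol, 3.8 kcal/mol away, outside the margin.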